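`[CH2:1]=[N+:4]=[N-:3].FC(F)[C:9]#[CH:6]>>FC(F)[C:9]1=[CH:6][N:3]=[N:4][CH2:1]1` is the hydrogen member, and `C[CH:1]=[N+:4]=[N-:3].FC(F)[C:9]#[CH:6]>>C[C@@H:1]1[N:4]=[N:3][CH:6]=[C:9]1C(F)F` is the methyl member. The pair shown is made of two reactions of a single class: from left to right as drawn, a 1,3-dipolar cycloaddition of a diazo compound to an alkyne each time.

The single change between the two structures is on C1: one of the two hydrogens there in the hydrogen member is a methyl group in the methyl member. The left-hand side of each reaction holds two molecules, a diazo compound and an alkyne. In the diazo compound, C1 is double-bonded to N4 and N4 to N3, with a positive charge on N4 and a negative charge on N3. The alkyne, the same in both members, has a triple bond between C9 and C6, with the difluoromethyl group on C9 and a hydrogen on C6. The right-hand side is one molecule with no formal charges, built on a ring of five atoms: C1, N4, N3, C6 and C9. In both members, C1-C9 and N3-C6 are new bonds, C1-N4 drops to a single bond, and C9-C6 drops to a double bond. The methyl group sits directly on C1, an atom whose bonds change, on both sides of the reaction.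

Lower means further towards the negative; at 1.0 kcal/mol or less apart, two reaction energies are too close to call; for both members the reaction energy is taken between the separate, relaxed molecules of the two sides, right-hand side less left-hand side; the four reaction energies are electronic energies, computed for the gas phase; at neither level is a structure relaxed again: reactants and products stand as optimised at B3LYP-D3(BJ)/def2-SVP. At M06-2X/def2-TZVP, -56.4 kcal/mol is computed as the reaction energy of the hydrogen member, -58.3 kcal/mol as that of the methyl member; the difference comes to 1.9 kcal/mol, and the lower value belongs to the methyl member. The hydrogen member has a reaction energy of -60.5 kcal/mol at ωB97M-V/def2-TZVP, the methyl member one of -62.8 kcal/mol; the methyl member's reaction energy is the lower of the two, by 2.3 kcal/mol. The methyl member's reaction energy less the hydrogen member's equals the energy of an exchange on paper, in which the methyl member's reaction runs forwards and the hydrogen member's backwards. The step from M06-2X/def2-TZVP to ωB97M-V/def2-TZVP changes the reaction energy of the hydrogen member by -4.1 kcal/mol and that of the methyl member by -4.5 kcal/mol; the difference was -1.9 kcal/mol and becomes -2.3 kcal/mol: a change of 0.4 kcal/mol. The count for this class covers 329 pairs built from 315 reactions: the median shift of a reaction energy is 5.1 kcal/mol in size, the median change of a difference 0.4 kcal/mol; eight in ten differences change by 0.7 kcal/mol or less; a lower member is named at M06-2X/def2-TZVP in 261 pairs; at ωB97M-V/def2-TZVP that member stays lower in 254, gives way in none, and the call is too close in 7; this pair is part of that count. If the pair is a new one of this class, estimate the difference at ωB97M-V/def2-TZVP by the one at M06-2X/def2-TZVP; eight times out of ten the two lie within 0.7 kcal/mol; the lower member stays the lower in 254 of 261 pairs that can be ranked; the 0.4 kcal/mol of a difference compares with 5.1 kcal/mol for a reaction energy on its own: at least double; the 0.7 kcal/mol reflects how the differences scatter, not how accurate either level is. In this pair the difference changes by 0.4 kcal/mol, within the rule's 0.7 kcal/mol; the methyl member stays the lower member, at M06-2X/def2-TZVP and at ωB97M-V/def2-TZVP.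

How often such an estimate holds was counted on some computed cases of the class; for further cases it may hold less often.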